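`C[c:11]1[n:2][n:5][cH:1][n:8][n:4]1.CC(C)(C)[C:6]#[CH:7]>>CC(C)(C)[C:6]1=[CH:7][C@@H:1]2[N:5]=[N:2][C@@:11]1(C)[N:4]=[N:8]2`

`C[c:11]1[n:2][n:5][cH:1][n:8][n:4]1.C[Si](C)(C)C[C:6]#[CH:7]>>C[Si](C)(C)C[C:6]1=[CH:7][C@@H:1]2[N:5]=[N:2][C@@:11]1(C)[N:4]=[N:8]2`

Each of the two reactions drawn here, read from left to right, is a Diels-Alder reaction of an azine with an alkyne.

The tert-butyl member and the (trimethylsilyl)methyl member start from one and the same tetrazine, a six-membered ring of four nitrogens and two carbons. One of those carbons, C11, carries a methyl group; the other, C1, carries a hydrogen. The nitrogens sit in pairs, N2 and N5 between C11 and C1 on one side, N4 and N8 on the other. The other molecule in each reaction is a terminal alkyne, with a hydrogen on C7 and the varied group on C6. The bond changes are shared by both reactions. C11-C6 forms and C1-C7 forms, so the alkyne ends up tied across the ring, from one ring carbon to the one opposite. No bond is drawn as breaking. C6-C7 drops to a double bond. N2-N5 rises to a double bond and N4-N8 rises to a double bond. C11-N2, C11-N4, N8-C1 and N5-C1 each drop to a single bond. The one change is the group on C6, an atom that gains a bond: the tert-butyl member has a carbon with three methyl groups there, the (trimethylsilyl)methyl member a methylene carrying the trimethylsilyl group. Each product is a bicycle with bridgeheads C11 and C1, linked through C6-C7, through N2-N5 and through N4-N8.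

At 1.0 kcal/mol or less a gap counts as too close to call; the two barriers have the same kind of zero: the separated molecules; no structure is optimised anew for either level: the geometries are those of B3LYP-D3(BJ)/def2-SVP; every barrier below is an electronic energy in the gas phase.

The tert-butyl member comes to a barrier of 18.9 kcal/mol at B3LYP-D3(BJ)/def2-SVP, the (trimethylsilyl)methyl member to one of 13.2 kcal/mol; between the two lies a gap of 5.7 kcal/mol, the (trimethylsilyl)methyl member being the lower.

The tert-butyl member's barrier stands at 21.8 kcal/mol and the (trimethylsilyl)methyl member's at 16.6 kcal/mol at B3LYP-D3(BJ)/def2-TZVP; the gap is 5.2 kcal/mol, and the lower barrier is the (trimethylsilyl)methyl member's.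

Between B3LYP-D3(BJ)/def2-SVP and B3LYP-D3(BJ)/def2-TZVP the two barriers move by +2.9 kcal/mol (the tert-butyl member) and +3.4 kcal/mol (the (trimethylsilyl)methyl member); with its sign, as the (trimethylsilyl)methyl member's barrier less the tert-butyl member's, the gap reads -5.7 kcal/mol and then -5.2 kcal/mol: a move of 0.5 kcal/mol.

With 100 pairs of 84 reactions of this class counted, the sizes of the moves have these medians: 2.8 kcal/mol for a barrier, 0.3 kcal/mol for a gap; for eight of ten gaps the move is 0.8 kcal/mol or less; the order that is called at B3LYP-D3(BJ)/def2-SVP, in 46 pairs, stands at B3LYP-D3(BJ)/def2-TZVP in 37, is turned round in none and is too close to call in 9; this pair is one of those counted.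

When a further pair of the class is taken up, carry the gap over from B3LYP-D3(BJ)/def2-SVP to B3LYP-D3(BJ)/def2-TZVP unchanged and allow 0.8 kcal/mol, which covers eight cases of ten; a single barrier is another matter: its median move, 2.8 kcal/mol, is at least twice the gap's, 0.3 kcal/mol; these numbers leave aside how near either level comes to the truth.

This pair's own move of the gap, 0.5 kcal/mol, lies within the 0.8 kcal/mol that covers eight cases of ten; the order of the two holds, with the (trimethylsilyl)methyl member the lower at B3LYP-D3(BJ)/def2-SVP as at B3LYP-D3(BJ)/def2-TZVP.

How often such an estimate holds was counted on some computed cases of the class; for further cases it may hold less often.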